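The methoxy member: `CC[N+:6](=[CH2:5])[O-:9].CO/[CH:8]=[CH:1]/C>>CC[N:6]1[CH2:5][C@@H:1](C)[C@H:8](OC)[O:9]1`

The methyl member: `CC[N+:6](=[CH2:5])[O-:9].C/[CH:1]=[CH:8]/C>>CC[N:6]1[CH2:5][C@@H:1](C)[C@H:8](C)[O:9]1`

One class holds both reactions shown: taken from left to right as drawn, either one is a 1,3-dipolar cycloaddition of a nitrone to an alkene.

Same in both reactions: the left-hand side holds the nitrone `[CH2:5]=[N+:6]([O-:9])CC`, with C5 doubly bonded to N6, and with O9 and an ethyl group also on N6. N6 carries the formal plus charge, O9 the formal minus charge. Its partner is an open-chain alkene with the double bond C1-C8, and C1 bears a methyl group in each member. The right-hand side of each reaction is a single molecule, a five-membered ring running N6, C5, C1, C8, O9 and back to N6. Two bonds form, C5-C1 and O9-C8, and they close that ring. The double bonds are gone: C5-N6 drops to a single bond, and C1-C8 drops to a single bond. The formal charges on N6 and O9 are gone as well. The one group that is changed sits on C8: the methoxy member has a methoxy group there, attached through its oxygen, and the methyl member has a methyl group. On both sides the group stands directly on C8, an atom whose bonds change: on the left an alkene carbon, on the right a ring carbon joined to O9 by a new bond.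

A difference of 1.0 kcal/mol or less is too close to call; above that, the lower reaction energy is the more negative or less positive one; neither the kind of energy nor the medium changes: each number is an electronic reaction energy in the gas phase; both reaction energies are defined alike: the difference between the separate, relaxed molecules of the two sides, with the left-hand side subtracted; the same structures, those optimised at B3LYP-D3(BJ)/def2-SVP, are used at both levels.

The methoxy member's reaction energy at B3LYP-D3(BJ)/def2-SVP amounts to -34.7 kcal/mol, the methyl member's to -31.3 kcal/mol: the methoxy member is lower in reaction energy by 3.4 kcal/mol.

The methoxy member has a reaction energy of -27.8 kcal/mol at B3LYP-D3(BJ)/def2-TZVP, the methyl member one of -24.9 kcal/mol; the difference comes to 2.9 kcal/mol, and the lower value belongs to the methoxy member.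

The methyl member's reaction energy less the methoxy member's equals the energy of an exchange on paper, in which the methyl member's reaction runs forwards and the methoxy member's backwards.

Between B3LYP-D3(BJ)/def2-SVP and B3LYP-D3(BJ)/def2-TZVP the shifts in reaction energy are +6.9 kcal/mol for the methoxy member, +6.4 kcal/mol for the methyl member; the difference was +3.4 kcal/mol and becomes +2.9 kcal/mol: a change of 0.5 kcal/mol.

Within the class (542 counted pairs from 654 reactions), by size, reaction energies shift by 7.4 kcal/mol in the median and differences change by 0.6 kcal/mol; eight in ten differences change by no more than 1.2 kcal/mol; 389 pairs can be ranked at B3LYP-D3(BJ)/def2-SVP, and at B3LYP-D3(BJ)/def2-TZVP the ranking is unchanged in 358, reversed in none and lost, as too close, in 31; this pair is one of the pairs counted for the class.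

In the case of one more pair from this class, estimate the difference at B3LYP-D3(BJ)/def2-TZVP by the one at B3LYP-D3(BJ)/def2-SVP; eight times out of ten the two lie within 1.2 kcal/mol; the ranking is kept in 358 of 389 ranked pairs; single reaction energies are shifted at least twice as much, 7.4 kcal/mol against 0.6 kcal/mol in the median; the 1.2 kcal/mol reflects how the differences scatter, not how accurate either level is.

Held against that rule, this pair's difference changes by 0.5 kcal/mol, within the rule's 1.2 kcal/mol; at B3LYP-D3(BJ)/def2-SVP as at B3LYP-D3(BJ)/def2-TZVP, the lower reaction energy belongs to the methoxy member.

How often such an estimate holds was counted on some computed cases of the class; for further cases it may hold less often.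

On the same geometries the more reliable ωB97M-V/def2-TZVP gives reaction energies of -39.3 kcal/mol for the methoxy member and -35.7 kcal/mol for the methyl member.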